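`[CH2:9]=[N+:7]=[N-:2].C[C:3]1=[CH:4]C1>>C[C@:3]12C[C@H:4]1[N:2]=[N:7][CH2:9]2` is the step, and the bonds to be made in it are C9-C3 and N2-C4. The step drawn here, read from left to right, is a 1,3-dipolar cycloaddition of a diazo compound to an alkene. The diazo compound here is diazomethane, `[CH2:9]=[N+:7]=[N-:2]`: a chain of three atoms, C9, N7 and N2. C9 is a methylene carbon with two hydrogens, doubly bonded to N7. N7 carries the formal positive charge and is doubly bonded to N2, the end nitrogen, which carries the formal negative charge and bears no substituent. The alkene is a cyclopropene, `C[C:3]1=[CH:4]C1`: a three-membered ring of C3, C4 and one methylene carbon, which takes no part in the bond changes as drawn. The ring double bond is C3-C4. C3 bears the methyl group, and C4 bears one hydrogen. The new bond C9-C3 joins the carbon end of the chain to the methyl-bearing carbon, and the new bond N2-C4 joins the nitrogen end to the carbon with the hydrogen. No bond breaks outright in the drawing. C9-N7 drops to a single bond, and C3-C4 drops to a single bond. N7-N2 is drawn as a double bond on both sides of the arrow. The product, `C[C@@:3]12[CH2:9][N:7]=[N:2][C@@H:4]1C2`, is neutral, with no formal charge on either nitrogen. Its new five-membered ring of C3, C4, N2, N7 and C9 shares C3-C4 with the three-membered ring, and C3 now carries the methyl group and three ring bonds. Geometries from B3LYP-D3(BJ)/def2-SVP; on them electronic energies in the gas phase, barriers from the separated molecules. Between B3LYP-D3(BJ)/def2-SVP and B3LYP-D3(BJ)/def2-TZVP this step's barrier moves by +2.1 kcal/mol: from 9.4 kcal/mol to 11.5 kcal/mol. Over 633 steps of the class, computed alike, that change has a median of +2.9 kcal/mol; its middle eight tenths run from +2.1 kcal/mol to +4.3 kcal/mol: this step lies at the lower edge of that span. What to allow for on a next step of this class computed alike: 1.4 kcal/mol around the barrier at B3LYP-D3(BJ)/def2-SVP with the class's median added, as in eight of ten or more of these steps. This step's own sum, 12.3 kcal/mol, misses its barrier at B3LYP-D3(BJ)/def2-TZVP by 0.8 kcal/mol: within the allowance.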